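`[Au+:4]<-1(<-[P:2](C)(c2ccccc2)C)<-[C:3](c2c([NH2:5])ncc(c2)-c2nc(cnc2N)-c2ccc(cc2)C#N)#[C:1]1C`

Next to the gold atom Au4 sit the phosphorus atom P2 and the alkyne carbons C3 and C1, and the step reads `[Au+:4]<-1(<-[P:2](C)(c2ccccc2)C)<-[C:3](c2c([NH2:5])ncc(c2)-c2nc(cnc2N)-c2ccc(cc2)C#N)#[C:1]1C>>[Au:4](<-[P:2](C)(C)c1ccccc1)[C:3]1=[C:1](C)[NH2+:5]c2ncc(cc21)-c1c(N)ncc(-c2ccc(cc2)C#N)n1`. At the start Au4 holds dimethylphenylphosphine. C1 bears a methyl group, while C3 bears a pyridine ring whose neighbouring carbon carries the amino nitrogen N5. That pyridine also carries a pyrazine ring with an amino group and a cyanophenyl group, and the finish holds a new five-membered ring containing C3, C1 and N5. Behind both geometries and energies stands OrbMol v2, which is a neural network potential. As drawn, C1-N5 forms while Au4-C1 breaks. The step is the attack of an ortho heteroatom on an aryl alkyne bound to gold. The system bears a single positive charge, and the counterion was left out.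

The forecaster had the drawing, the kind of step, the method and a note on the starting form, but no number. The forecaster judged that this ligand left the gold cation strongly electrophilic while keeping the side-on complex a deep starting minimum in the gas phase. It reasoned that the methyl group could support positive charge at C1 and that the metal had to slip onto C3 for the ring to close. It judged N5 a poor nucleophile, an amino group conjugated into an electron-poor pyridine, and reasoned that the linear alkyne had to bend before the lone pair on N5 reached C1, which pointed to a substantial barrier. The product placed the charge on a tetrahedral ammonium nitrogen fused to an electron-poor ring, with no base or counterion to remove a proton, and the new carbon-nitrogen and vinyl-gold bonds seemed too little to pay for that, so the step was judged uphill. The forecaster reasoned that an uphill step implied a fairly late saddle point, with the new bond well advanced and Au4-C1 stretched well beyond its slipped starting value.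

The new ring forms along these distances. C1-N5 is 2.32 Å at the top and 1.52 Å at the finish. The forecast of 1.80 Å for C1-N5 in the transition structure turned out 0.52 Å too short. At the top Au4-C1 comes to 2.92 Å; it is 2.31 Å at the outset and 3.16 Å at the finish. The guess for Au4-C1 at the saddle point, 2.75 Å, came out 0.17 Å too short. Au4-C3 passes from 2.29 Å through 2.11 Å at the top to 2.07 Å. C3-C1 is 1.23 Å at the outset, 1.26 Å at the top and 1.34 Å at the finish. The angle Au4-C3-C1 passes from 76° through 117° at the top to 135°. At the top the angle P2-Au4-C3 is 168°, at the finish 170°. OrbMol v2 imitates ωB97M-V/def2-TZVPD; a small network trained at this level on similar steps corrected the electronic energies. Now to the energies. The measure is gas-phase electronic energy, from the first minimum. The step crosses an 18.7 kcal/mol barrier. One initial conformer stands behind the barrier. The guess for the barrier, 25.0 kcal/mol, came out 6.3 kcal/mol too high. The end lies 1.8 kcal/mol below the start, and the finish faces a barrier that comes to 20.5 kcal/mol for the way back. On the end minus the start the forecaster offered 10.0 kcal/mol, which is 11.8 kcal/mol too high. Zero-point energy is left out of the electronic energies.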